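Let us start with what the drawing shows. The diene `[CH2:2]=[C:8](C)/[CH:5]=[CH:4]/Cl` carries a methyl group on C8 and a chlorine on C4; C2 is a bare methylene end. The alkene `[CH2:7]=[CH:6]C(=O)OC` has the methyl ester group on C6, and C7 is again a methylene end. With labels, the whole step is `C[C:8](=[CH2:2])/[CH:5]=[CH:4]/Cl.COC(=O)[CH:6]=[CH2:7]>>COC(=O)[C@@H:6]1[CH2:2][C:8](C)=[CH:5][C@H:4](Cl)[CH2:7]1`.

Now we follow the bonds. C2-C6 forms and C4-C7 forms, so a six-membered carbocycle closes in the product `COC(=O)[C@@H:6]1[CH2:2][C:8](C)=[CH:5][C@H:4](Cl)[CH2:7]1`. Inside the diene, C2-C8 drops to a single bond, C5-C4 drops to a single bond, and C8-C5 rises to a double bond. In the alkene, C6-C7 drops to a single bond. In the product the ester-bearing C6 is joined to C2, and the chlorine-bearing C4 is joined to C7. At the saddle point the reacting atoms form a ring of six atoms, the diene is s-cis and the approach is endo.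

The saddle point and the minima on both sides are optimised at B3LYP-D3(BJ)/def2-SVP; each of the other levels is a single point on those geometries. Before we write any energy on the board, we fix the convention: unless something else is named, an energy here is an electronic energy at B3LYP-D3(BJ)/def2-SVP in the gas phase, and a barrier is counted from the separated molecules.

What do we want to know? How high is the barrier at the geometry's own level, and how does the number differ when we ask another level about the same structures?

We take the shifts one by one, beginning with the level that shares the name of the geometry's own: in electronic energy in the gas phase, the change from B3LYP-D3(BJ)/def2-SVP to B3LYP/6-31G(d)//B3LYP-D3(BJ)/def2-SVP raises the barrier, counted from the separated molecules, by 11.2 kcal/mol. Next we turn to the pair that differs only in basis set, and in electronic energy in the gas phase, the change from B3LYP-D3(BJ)/def2-SVP to M06-2X/6-31G(d)//B3LYP-D3(BJ)/def2-SVP raises the barrier, counted from the separated molecules, by 3.0 kcal/mol. For its partner, in electronic energy in the gas phase, the change from B3LYP-D3(BJ)/def2-SVP to M06-2X/6-311+G(d,p)//B3LYP-D3(BJ)/def2-SVP raises the barrier, counted from the separated molecules, by 4.6 kcal/mol. For the one level still open, in electronic energy in the gas phase, the change from B3LYP-D3(BJ)/def2-SVP to ωB97X-D/def2-SVP//B3LYP-D3(BJ)/def2-SVP raises the barrier, counted from the separated molecules, by 4.7 kcal/mol.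

And the barriers themselves, side by side on the board? On the geometries optimised at B3LYP-D3(BJ)/def2-SVP, the saddle point's and those of the minima on both sides, the barrier in electronic energy above the separated molecules in the gas phase comes to 9.8 kcal/mol at B3LYP-D3(BJ)/def2-SVP, 21.1 kcal/mol at B3LYP/6-31G(d), 14.4 kcal/mol at M06-2X/6-311+G(d,p), 12.8 kcal/mol at M06-2X/6-31G(d) and 14.5 kcal/mol at ωB97X-D/def2-SVP.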